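`COC(OC)[C:8](=[O:9])[CH:4]=[C:5]=[O:6].CO[C:3]#[CH:7]>>COC(OC)[c:8]1[o:9][c:3](OC)[cH:7][c:5](=[O:6])[cH:4]1`

`COC(OC)[C:8](=[O:9])[CH:4]=[C:5]=[O:6].C[C:3]#[CH:7]>>COC(OC)[c:8]1[o:9][c:3](C)[cH:7][c:5](=[O:6])[cH:4]1`

The pair shown is made of two reactions of a single class: from left to right as drawn, a [4+2] cycloaddition of an alpha-oxoketene with an alkyne to a 4H-pyran-4-one each time.

The methoxy member and the methyl member share one left-hand partner, the alpha-oxoketene `COC(OC)[C:8](=[O:9])[CH:4]=[C:5]=[O:6]`. In it, C8 carries a dimethoxymethyl group and the carbonyl oxygen O9 and is joined to C4, while C4 is doubly bonded to the ketene carbon C5, which bears O6. The other partner on the left-hand side is a terminal alkyne with the triple bond C3-C7: `[CH:7]#[C:3]OC` in the methoxy member, `[CH:7]#[C:3]C` in the methyl member. The right-hand side of each member is one molecule, `CO[c:3]1[cH:7][c:5](=[O:6])[cH:4][c:8](C(OC)OC)[o:9]1` for the methoxy member and `COC(OC)[c:8]1[cH:4][c:5](=[O:6])[cH:7][c:3](C)[o:9]1` for the methyl member, and it holds a six-membered ring. The ring atoms, in ring order, are C8, O9, C3, C7, C5 and C4. Two bonds are new in both members: O9-C3 and C5-C7. No connection between two atoms is gone. O9-C8 drops to a single bond. C4-C5 drops to a single bond. C8-C4 rises to a double bond. C3-C7, a triple bond on the left-hand side, is a ring bond on the right-hand side. The one group that differs stands on C3: a methoxy group in the methoxy member, a methyl group in the methyl member. C3 is an atom whose bonds change, and the group sits directly on it on each side: on the alkyne carbon on the left-hand side, on the ring carbon bonded to O9 and C7 on the right-hand side.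

Reaction energies are ranked with their signs, the more negative being the lower, and not ranked at 1.0 kcal/mol or less apart; gas phase and electronic energy are common to the four reaction energies; right-hand side less left-hand side, taken between the separate, relaxed molecules of the two sides: that is either member's reaction energy; the four numbers rest on the structures optimised at B3LYP-D3(BJ)/def2-SVP.

Taken at B3LYP-D3(BJ)/def2-SVP, the reaction energy is -72.1 kcal/mol in the methoxy member's case and -61.0 kcal/mol in the methyl member's: the methoxy member is lower in reaction energy by 11.1 kcal/mol.

At B3LYP-D3(BJ)/def2-TZVP the reaction energy of the methoxy member is -65.3 kcal/mol and that of the methyl member -54.5 kcal/mol; the difference comes to 10.8 kcal/mol, and the lower value belongs to the methoxy member.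

On paper, the methyl member's reaction forwards and the methoxy member's backwards add up to an exchange, whose energy is the methyl member's reaction energy less the methoxy member's.

Between B3LYP-D3(BJ)/def2-SVP and B3LYP-D3(BJ)/def2-TZVP the shifts in reaction energy are +6.8 kcal/mol for the methoxy member, +6.5 kcal/mol for the methyl member; the difference was +11.1 kcal/mol and becomes +10.8 kcal/mol: a change of 0.3 kcal/mol.

The count for this class covers 333 pairs built from 229 reactions: by size, reaction energies shift by 7.8 kcal/mol in the median and differences change by 0.3 kcal/mol; eight in ten differences change by no more than 0.7 kcal/mol; for the 217 pairs that can be ranked at B3LYP-D3(BJ)/def2-SVP, the ranking at B3LYP-D3(BJ)/def2-TZVP is the same in 210, reversed in none and too close to call in 7; this pair is part of that count.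

For one more pair from the class, estimate the difference at B3LYP-D3(BJ)/def2-TZVP by the one at B3LYP-D3(BJ)/def2-SVP; eight times out of ten the two lie within 0.7 kcal/mol; in 210 of the 217 ranked pairs the lower member stays the same; for a single reaction energy the median shift is 7.8 kcal/mol, two times the difference's 0.3 kcal/mol or more; agreement between the two settings is counted; the accuracy of either level is a separate matter.

This pair's own difference changes by 0.3 kcal/mol between the two settings, within the rule's 0.7 kcal/mol; the methoxy member stays the lower member, at B3LYP-D3(BJ)/def2-SVP and at B3LYP-D3(BJ)/def2-TZVP.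

How often such an estimate holds was counted on some computed cases of the class; for further cases it may hold less often.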